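In `[CH:2]#[N+:1][S-:3].C1C[C:6](=[O:8])C1>>C1C[C:6]2(C1)[CH:2]=[N:1][S:3][O:8]2`, the bonds to be made are C2-C6 and S3-O8. C6-O8 drops to a single bond, and C2-N1, triple on the left, is double on the right; neither pair of atoms comes apart. As drawn, from left to right, this step is a 1,3-dipolar cycloaddition of a nitrile sulfide to a carbonyl group. This way round is one of two ways in which these two partners could add; calculation alone does not settle which way such partners take in an experiment. On the left stands the nitrile sulfide `[CH:2]#[N+:1][S-:3]`, in which C2 bears one hydrogen, N1 carries a formal positive charge and S3, at the end of the chain, a formal negative charge. Beside it stands cyclobutanone `[O:8]=[C:6]1CCC1`, whose carbonyl carbon C6 has two ring methylene groups as neighbours. The right side is the single spiro molecule `[CH:2]1=[N:1][S:3][O:8][C:6]12CCC2`, free of formal charges. C6 is its spiro atom, shared by the four-membered carbon ring and a new five-membered ring that runs C6, C2, N1, S3, O8. The energies are electronic, in the gas phase; reaction energies are differences between the separate, relaxed molecules of the two sides; the geometries come from B3LYP-D3(BJ)/def2-SVP and stay the same at both levels. For this step the calculation gives a reaction energy of -15.1 kcal/mol at B3LYP-D3(BJ)/def2-SVP and of -16.3 kcal/mol at B3LYP-D3(BJ)/def2-TZVP; the shift is -1.2 kcal/mol. Over 63 counted steps of this class, the same change of level shifts the reaction energy by +2.9 kcal/mol in the median, by +2.2 kcal/mol to +3.5 kcal/mol in eight of ten; this step is not among those counted; it lies under that span. With a further step of this class in hand, the reaction energy at B3LYP-D3(BJ)/def2-TZVP is estimated as the one at B3LYP-D3(BJ)/def2-SVP plus 2.9 kcal/mol, allowing 0.7 kcal/mol, as far as that span reaches from the median; the margin tells how well the one level can stand in for the other in this class, not how accurate either is. Applied to this step, the rule turns -15.1 kcal/mol into -12.2 kcal/mol (plus 2.9 kcal/mol); the calculation at B3LYP-D3(BJ)/def2-TZVP has -16.3 kcal/mol; the difference, 4.1 kcal/mol, is outside the margin. With the geometries unchanged, a better level, ωB97M-V/def2-TZVP, gives this step a reaction energy of -25.1 kcal/mol.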